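`Br[c:4]1o[cH:2][cH:9][cH:7]1.Fc1cc(F)cc([CH:5]=[O:6])c1`

Question: what does exchanging the aryl group on C5 of the aldehyde do to the barrier of its cycloaddition with the bromofuran?

The furan partner is the same in both members: in `Br[c:4]1o[cH:2][cH:9][cH:7]1` the bromine sits on C4, next to the ring oxygen, and C2 stands on the other side of that oxygen and carries a hydrogen. The aldehyde is `Fc1cc(F)cc([CH:5]=[O:6])c1` in the 3,5-difluorophenyl member and `Clc1ccccc1[CH:5]=[O:6]` in the 2-chlorophenyl member. In each, C5 carries O6, a hydrogen and the aryl ring. The varied group therefore stands directly on an atom that gains a bond, and its halogens lie further off: two fluorines at the meta positions of the ring in one member, one chlorine at an ortho position in the other.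

The two reactions as drawn are `Br[c:4]1o[cH:2][cH:9][cH:7]1.Fc1cc(F)cc([CH:5]=[O:6])c1>>Fc1cc(F)cc([C@H:5]2[C@:4]3(Br)O[C@@H:2]([CH:9]=[CH:7]3)[O:6]2)c1` and `Br[c:4]1o[cH:2][cH:9][cH:7]1.Clc1ccccc1[CH:5]=[O:6]>>Clc1ccccc1[C@@H:5]1[C@@:4]2(Br)O[C@H:2]([CH:9]=[CH:7]2)[O:6]1`. Two bonds form, C4-C5 and C2-O6. C5-O6 drops to a single bond, and C7-C9 rises to a double bond. The reacting atoms form a ring of six atoms at the endo transition state.

From the structures, the forecaster reasoned that the barrier would depend mainly on how electrophilic C5 is. The two fluorines were expected to pull electron density out of the carbonyl and to make C5 a better acceptor. They would add nothing near the forming bonds. The single chlorine should pull with only one group's worth of effect. Standing beside C5, it would also get in the way of the endo approach and might twist the aryl ring out of the plane of the carbonyl. The forecaster concluded that the 3,5-difluorophenyl member would have the lower barrier. The forecaster judged that the difference would be moderate.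

The level is ωB97M-V/def2-TZVP//B3LYP-D3(BJ)/def2-SVP in the gas phase, the energies are given in electronic energy and a barrier is counted from the separated molecules, unless something else is named. On the order of the two members, the blind forecast that the 3,5-difluorophenyl member would have the lower barrier holds: the barrier in electronic energy above the separated molecules at ωB97M-V/def2-TZVP//B3LYP-D3(BJ)/def2-SVP in the gas phase for the 2-chlorophenyl member, 23.6 kcal/mol, is higher than that for the 3,5-difluorophenyl member, 22.0 kcal/mol. The blind forecast of 1.5 kcal/mol for the gap by which the 3,5-difluorophenyl member would lie below the other, both barriers taken in electronic energy above the separated molecules at ωB97M-V/def2-TZVP//B3LYP-D3(BJ)/def2-SVP in the gas phase, came out 0.1 kcal/mol too small, which counts as a hit. For the exchange of the aryl group on C5, the calculation finds that the barrier in electronic energy above the separated molecules at ωB97M-V/def2-TZVP//B3LYP-D3(BJ)/def2-SVP in the gas phase of the 3,5-difluorophenyl member lies 1.6 kcal/mol below that of the 2-chlorophenyl member.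

The next thing to examine is the transition state of each member. The aryl group stands on C5. The forming bonds to look at are C4-C5 and C2-O6. The bond orders are of Wiberg's kind, in the IAO basis, at B3LYP-D3(BJ)/def2-SVP. The two members are about the same in the mean share of their change in bond order that the two forming bonds have made, the share of its change in bond order that C4-C5 has made, the share of its change in bond order that C2-O6 has made and the synchronicity, all at the transition state. Along the path, the transition state is central in both members.

The step ends at `Fc1cc(F)cc([C@@H]2O[C@@H]3C=C[C@@]2(Br)O3)c1` in one member and at `Clc1ccccc1[C@H]1O[C@H]2C=C[C@]1(Br)O2` in the other. For these end points, the reaction energy in electronic energy between the separate, relaxed molecules of the two sides at ωB97M-V/def2-TZVP//B3LYP-D3(BJ)/def2-SVP in the gas phase for the 2-chlorophenyl member, 1.2 kcal/mol, is higher than that for the 3,5-difluorophenyl member, 0.1 kcal/mol. Finally, the barrier in electronic energy above the separated molecules at B3LYP-D3(BJ)/def2-SVP in the gas phase for the 2-chlorophenyl member, 22.8 kcal/mol, is higher than that for the 3,5-difluorophenyl member, 21.5 kcal/mol.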